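Let us put the bonds on the board, in the labels of `C=[C:7]([N:9]=[C:6](O)O)[NH2:4]>>C=[C:7]=[N:9][C:6](O)(O)[NH2:4]`. C6-N4 forms, and C7-N4 breaks. So the amino group leaves one carbon and arrives on another, and N9 is the atom that joins the two carbons throughout. In the reactant `C=[C:7]([N:9]=[C:6](O)O)[NH2:4]` the nitrogen N4 stands on C7, which also carries the terminal methylene group, and C6 carries the two hydroxyl groups and is drawn with a double bond to N9. In the product `C=[C:7]=[N:9][C:6](O)(O)[NH2:4]` we read the other arrangement. C6-N9 drops to a single bond, and C7-N9 rises to a double bond. C6 now has four single bonds, while C7 has a double bond on either side.

We count the reacting atoms: N4, C7, N9 and C6. At the saddle point these form a ring of four atoms, with N4 held between the carbon it leaves and the carbon it joins.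

What do we want to know? How high is the climb to that four-membered arrangement? And how does the number move when the same stationary points are handed to another functional or another basis set?

We need a convention for the energies: what follows is electronic energy at B3LYP-D3(BJ)/def2-SVP in the gas phase wherever nothing else is named, with each barrier counted from the minimum at the reactant end of the path. For the geometry's own level the calculation gives a barrier of 61.0 kcal/mol in electronic energy above the minimum at the reactant end of the path at B3LYP-D3(BJ)/def2-SVP in the gas phase. The other end of the path comes with a reaction energy of 27.7 kcal/mol in electronic energy between the minima at the two ends of the path at B3LYP-D3(BJ)/def2-SVP in the gas phase.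

We now take away the dispersion term and keep functional and basis set. The calculation then gives a barrier of 60.9 kcal/mol in electronic energy above the minimum at the reactant end of the path at B3LYP/def2-SVP//B3LYP-D3(BJ)/def2-SVP in the gas phase. As for the shift, going from B3LYP-D3(BJ)/def2-SVP to B3LYP/def2-SVP//B3LYP-D3(BJ)/def2-SVP, in electronic energy in the gas phase, moves the barrier, counted from the minimum at the reactant end of the path, by 0.0 kcal/mol, which counts as about the same. For the two ends we get a reaction energy of 27.0 kcal/mol in electronic energy between the minima at the two ends of the path at B3LYP/def2-SVP//B3LYP-D3(BJ)/def2-SVP in the gas phase.

Then we change both the functional and the basis set. Here the calculation gives a barrier of 58.6 kcal/mol in electronic energy above the minimum at the reactant end of the path at M06-2X/def2-TZVP//B3LYP-D3(BJ)/def2-SVP in the gas phase. For the two ends it gives a reaction energy of 23.0 kcal/mol in electronic energy between the minima at the two ends of the path at M06-2X/def2-TZVP//B3LYP-D3(BJ)/def2-SVP in the gas phase. Against the geometry's own level, going from B3LYP-D3(BJ)/def2-SVP to M06-2X/def2-TZVP//B3LYP-D3(BJ)/def2-SVP, in electronic energy in the gas phase, lowers the barrier, counted from the minimum at the reactant end of the path, by 2.4 kcal/mol.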